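`COC(OC)[C:4]1=[C:6](C(F)(F)F)[C@@H:9]2CC[C@H:3]1[C:7]2=[O:8]`

Look first at what hangs on the ring. C6 carries the trifluoromethyl group and C4 carries a carbon with two methoxy groups, and these two ring carbons are joined by a double bond. C3 stands next to C4 and C9 stands next to C6. C3 and C9 each carry one hydrogen, and both are bonded to C7, the carbonyl carbon, whose oxygen is O8. Two methylene groups make a second link between C3 and C9. The drawn ketone therefore holds a six-membered carbon ring with a one-carbon bridge across it.

The step as drawn is `COC(OC)[C:4]1=[C:6](C(F)(F)F)[C@@H:9]2CC[C@H:3]1[C:7]2=[O:8]>>COC(OC)[C:4]1=[CH:3]CC[CH:9]=[C:6]1C(F)(F)F.[C-:7]#[O+:8]`. The step drawn here, read from left to right, is a cheletropic loss of carbon monoxide from a cyclic ketone to a diene.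

Reading one side against the other, C9-C7 and C3-C7 break, and C7 leaves with O8 as carbon monoxide. C9-C6 and C4-C3 each rise to a double bond, while C6-C4 drops to a single bond. The two substituents end up on the inner carbons of the diene.

From these structures the forecaster expected an easy step. It reasoned that the carbonyl carbon was forced into a narrow angle in the tight bridged skeleton. It thought that the loss of carbon monoxide would be allowed by orbital symmetry. The forecaster judged that the trifluoromethyl group should raise the barrier slightly, and that the carbon with the two methoxy groups should partly make up for this. It expected a low barrier. The forecaster reasoned that opening the tight skeleton and forming the very strong carbon-oxygen triple bond would carry the reaction downhill. It expected an appreciably exothermic reaction energy.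

How high is the climb, then? For what comes next, the level is ωB97M-V/def2-TZVP//B3LYP-D3(BJ)/def2-SVP in the gas phase and the energies are given in electronic energy, unless something else is named; a barrier is counted from the reactant at its lowest located minimum. The calculation finds a 38.3 kcal/mol barrier in electronic energy above the reactant at its lowest located minimum at ωB97M-V/def2-TZVP//B3LYP-D3(BJ)/def2-SVP in the gas phase. The blind forecast of 18.0 kcal/mol for the barrier in electronic energy above the reactant at its lowest located minimum at ωB97M-V/def2-TZVP//B3LYP-D3(BJ)/def2-SVP in the gas phase lies 20.3 kcal/mol under the calculated value.

The reactant end of the path is a starting point of its own. Counted from there, the step shows a 37.6 kcal/mol barrier in electronic energy above the minimum at the reactant end of the path at ωB97M-V/def2-TZVP//B3LYP-D3(BJ)/def2-SVP in the gas phase.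

Now the same structures at other levels. With the saddle point and the minima on both sides kept as optimised at B3LYP-D3(BJ)/def2-SVP, the barrier in electronic energy above the reactant at its lowest located minimum in the gas phase comes to 34.5 kcal/mol at B3LYP-D3(BJ)/def2-SVP, 34.6 kcal/mol at M06-2X/6-31G(d), 35.2 kcal/mol at M06-2X/def2-TZVP, 42.4 kcal/mol at ωB97X-D/def2-SVP and 38.3 kcal/mol at ωB97M-V/def2-TZVP. Each of these can also be set against the level that supplied the geometries. Set against B3LYP-D3(BJ)/def2-SVP, M06-2X/6-31G(d)//B3LYP-D3(BJ)/def2-SVP moves the barrier, counted from the reactant at its lowest located minimum, by 0.1 kcal/mol, which counts as about the same, both in electronic energy in the gas phase. Likewise, set against B3LYP-D3(BJ)/def2-SVP, M06-2X/def2-TZVP//B3LYP-D3(BJ)/def2-SVP moves the barrier, counted from the reactant at its lowest located minimum, by 0.7 kcal/mol, which counts as about the same, both in electronic energy in the gas phase. Next, set against B3LYP-D3(BJ)/def2-SVP, ωB97X-D/def2-SVP//B3LYP-D3(BJ)/def2-SVP raises the barrier, counted from the reactant at its lowest located minimum, by 7.9 kcal/mol, both in electronic energy in the gas phase.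

Last come the continuum solvents. Going from the gas phase to a conductor-like polarizable continuum model of acetonitrile at B3LYP-D3(BJ)/def2-SVP, in electronic energy, raises the barrier, counted from the reactant at its lowest located minimum, by 1.5 kcal/mol. The second model of that solvent adds its own figure: going from the gas phase to the SMD (solvation model based on density) continuum model of acetonitrile at B3LYP-D3(BJ)/def2-SVP, in electronic energy, raises the barrier, counted from the reactant at its lowest located minimum, by 2.5 kcal/mol. The other solvent also comes with two models. Going from the gas phase to a conductor-like polarizable continuum model of toluene at B3LYP-D3(BJ)/def2-SVP, in electronic energy, moves the barrier, counted from the reactant at its lowest located minimum, by 0.8 kcal/mol, which counts as about the same. Then, going from the gas phase to the SMD (solvation model based on density) continuum model of toluene at B3LYP-D3(BJ)/def2-SVP, in electronic energy, raises the barrier, counted from the reactant at its lowest located minimum, by 1.8 kcal/mol.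

What remains is where the step leads. The path has a reaction energy of 5.1 kcal/mol in electronic energy between the minima at the two ends of the path at ωB97M-V/def2-TZVP//B3LYP-D3(BJ)/def2-SVP in the gas phase. The geometry's own level gives a reaction energy of 6.6 kcal/mol in electronic energy between the minima at the two ends of the path at B3LYP-D3(BJ)/def2-SVP in the gas phase. The separated products show a reaction energy of 8.4 kcal/mol in electronic energy between the separate, relaxed molecules of the two sides at ωB97M-V/def2-TZVP//B3LYP-D3(BJ)/def2-SVP in the gas phase. The blind forecast of -19.0 kcal/mol for the reaction energy in electronic energy between the separate, relaxed molecules of the two sides at ωB97M-V/def2-TZVP//B3LYP-D3(BJ)/def2-SVP in the gas phase lies 27.4 kcal/mol under the calculated value.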